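What barrier and what transition state belong to the step `c1ccc(-[c:3]2nc[cH:5][n:1][n:8]2)cc1.c1csc([C:7]#[CH:9])c1>>c1ccc(-[c:3]2nc[cH:5][cH:9][c:7]2-c2cccs2)cc1.[N:1]#[N:8]`?

On seeing the structures, the forecaster reasoned that three ring nitrogens made the six-membered ring electron-poor. Partner A is `c1ccc(-[c:3]2nc[cH:5][n:1][n:8]2)cc1`, which bears N1, C3, C5 and N8, and partner B is `[CH:9]#[C:7]c1cccs1`, which bears C7 and C9. The central ring of partner A has six atoms, three of them nitrogen. A phenyl group sits on C3, which is also bonded to N8 and to the unlabelled ring nitrogen. N8 is bonded to N1, and N1 is bonded to C5. In partner B, C7 carries the thienyl group and C9 is the terminal alkyne carbon with its hydrogen. As drawn, C3-C7 and C5-C9 form, C3-N8 and N1-C5 break, and N1 and N8 leave as `N#N`. The drawn product `c1ccc(-c2ncccc2-c2cccs2)cc1` has the phenyl group and the thienyl group on neighbouring ring carbons.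

The forecaster expected carbon-carbon bond formation to govern the transition state almost entirely. It reasoned that an alkyne would be a poor partner for such a ring. It thought the ring would give up little of its stabilisation until the new bonds had advanced. The forecaster argued that loss of dinitrogen would run strongly downhill once the bicyclic arrangement was reached, so the cleavage of C3-N8 and N1-C5 should lag far behind. The two carbon-nitrogen bonds should therefore stay only slightly stretched at the saddle point. C3-N8 was expected to be a little longer than N1-C5, because C3 should be the more substituted carbon and the approaching C7 should weaken its bond to N8 sooner. Since almost none of the nitrogen loss should have happened by then, the forecaster concluded that the transition state would be early. For the barrier, the forecaster reasoned that joining two molecules would carry an entropic penalty. It also expected the phenyl group on C3 to hinder approach at the very carbon that bonds to the substituted alkyne end.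

As drawn, from left to right, this step is a Diels-Alder reaction of a triazine or pyridazine with an alkyne in which dinitrogen leaves in the same kinetic step.

From the saddle point the path followed at this level leads down to the aromatic ring and N2 and passes the bicyclic adduct's geometry without stopping at a minimum.

The saddle point of this step has a single imaginary frequency of 454i cm-1. What does the ring look like at that point? The calculation has C3-N8 measuring 1.35 Å at the reactant end of the path and C3-N8 measuring 1.37 Å at the transition state. The forecast of 1.42 Å for C3-N8 came out 0.05 Å too long, which counts as a hit. The other carbon-nitrogen bond comes next, with N1-C5 measuring 1.33 Å at the reactant end of the path and N1-C5 measuring 1.40 Å at the transition state. The forecast of 1.40 Å for N1-C5 came out exactly right, which counts as a hit.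

How close do the alkyne carbons stand to the ring? The optimised structure has C3-C7 measuring 2.78 Å and C5-C9 measuring 1.90 Å. The product end of the path has C3-C7 measuring 1.42 Å at the product end of the path and C5-C9 measuring 1.39 Å.

Lengths are one view of the saddle point, and the electrons give another. By bond order is meant the Wiberg bond order in the IAO basis, by charge the IAO charge, at B3LYP-D3(BJ)/def2-SVP. The new carbon-carbon contacts stand at C3-C7 with a bond order of 0.12 at the transition state and C5-C9 with a bond order of 0.51. The ring bonds that break stand at C3-N8 with a bond order of 1.26 and N1-C5 with a bond order of 1.19. How far has each of them come on its way from one end of the path to the other? On the alkyne side, C3-C7 has made 9% of its change in bond order, and C5-C9 has made 35% of its change in bond order. On the ring side, C3-N8 has made 10% of its change in bond order, and N1-C5 has made 20% of its change in bond order. The forecaster's guess that C3-N8 would weaken sooner than N1-C5, and so be the longer bond at the transition state, does not hold. For the step as a whole, the four forming and breaking bonds have made 18% of their change in bond order on average. The blind forecast that the transition state would be early holds: the transition state is early.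

What is the shape of the path? The path runs in two stages through a single transition state, with no minimum between them. As for the sequence, along the path C3-C7 lags behind C5-C9, and along the path N1-C5 and C3-N8 change together. Of the stretching of the four forming and breaking bonds in the imaginary mode, C5-C9 makes up 89%.

Which way does charge move between the partners? The gap from the HOMO of partner B to the LUMO of partner A at B3LYP-D3(BJ)/def2-SVP, 4.1 eV, is smaller than the gap from the HOMO of partner A to the LUMO of partner B at B3LYP-D3(BJ)/def2-SVP, 5.2 eV. Partner B has given up 0.10 e of charge at the transition state, and partner A has taken up 0.10 e of charge at the transition state.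

What remains is the height of the climb. The level is ωB97M-V/def2-TZVP//B3LYP-D3(BJ)/def2-SVP in the gas phase and the energies are given in free energy (harmonic, 1 atm), unless something else is named; a barrier is counted from the separated molecules. The whole step comes with a reaction energy of -93.2 kcal/mol in free energy (harmonic, 1 atm) between the separate, relaxed molecules of the two sides at ωB97M-V/def2-TZVP//B3LYP-D3(BJ)/def2-SVP in the gas phase. Now the barrier itself. The barrier in free energy (harmonic, 1 atm) above the separated molecules in the gas phase, always with the saddle point and the minima on both sides as optimised at B3LYP-D3(BJ)/def2-SVP, comes to 28.3 kcal/mol at B3LYP-D3(BJ)/def2-SVP, 34.7 kcal/mol at M06-2X/6-311+G(d,p), 37.4 kcal/mol at M06-2X/def2-TZVP, 26.4 kcal/mol at PBE0-D3(BJ)/def2-SVP and 38.0 kcal/mol at ωB97M-V/def2-TZVP. The blind forecast of 33.0 kcal/mol for the barrier in free energy (harmonic, 1 atm) above the separated molecules at ωB97M-V/def2-TZVP//B3LYP-D3(BJ)/def2-SVP in the gas phase came out 5.0 kcal/mol too low.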